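We have two bonds to make and one to break in `CS[Si:6]SC.C[SiH3:3]>>CS[SiH:6](SC)[SiH2:3]C`: Si6-Si3 forms, Si6-H3 forms and Si3-H3 breaks. Let us read the two sides of the board. On the left, Si6 carries two sulfur atoms, each with a methyl group, and no hydrogen, while Si3 carries a methyl group, H3 and two further hydrogens. On the right, Si6 holds both sulfur atoms, Si3 and the former H3, and Si3 keeps its methyl group and those two further hydrogens. The step drawn here, read from left to right, is an insertion of a silylene into the Si-H bond of a hydrosilane. The silylene in this step bears a hetero atom on its silicon.

One set of structures serves everything we do here: the saddle point and the minima on both sides are optimised at B3LYP-D3(BJ)/def2-SVP in the gas phase, and every other level is a single point on those geometries. So we have three questions for the board. How high is the barrier at each level? What reaction energy does each level give? How far does each single point stand from the geometry's own level?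

Before we write any number, note that energies are given in electronic energy at B3LYP-D3(BJ)/def2-SVP in the gas phase, unless something else is named, and a barrier is counted from the separated molecules. For the geometry's own level, the calculation gives a barrier of 14.9 kcal/mol in electronic energy above the separated molecules at B3LYP-D3(BJ)/def2-SVP in the gas phase. Our first single point comes to a barrier of 21.2 kcal/mol in electronic energy above the separated molecules at B3LYP/6-31G(d)//B3LYP-D3(BJ)/def2-SVP in the gas phase. Next on the board we write a barrier of 15.7 kcal/mol in electronic energy above the separated molecules at B3LYP-D3(BJ)/6-31G(d)//B3LYP-D3(BJ)/def2-SVP in the gas phase. The third single point yields a barrier of 14.0 kcal/mol in electronic energy above the separated molecules at M06-2X/6-311+G(d,p)//B3LYP-D3(BJ)/def2-SVP in the gas phase. The fourth completes the column with a barrier of 13.9 kcal/mol in electronic energy above the separated molecules at M06-2X/def2-TZVP//B3LYP-D3(BJ)/def2-SVP in the gas phase.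

Now the reaction energies, in the same order. We begin with a -30.1 kcal/mol reaction energy in electronic energy between the separate, relaxed molecules of the two sides at B3LYP-D3(BJ)/def2-SVP in the gas phase. The first single point has a -23.7 kcal/mol reaction energy in electronic energy between the separate, relaxed molecules of the two sides at B3LYP/6-31G(d)//B3LYP-D3(BJ)/def2-SVP in the gas phase. The second has a -30.2 kcal/mol reaction energy in electronic energy between the separate, relaxed molecules of the two sides at B3LYP-D3(BJ)/6-31G(d)//B3LYP-D3(BJ)/def2-SVP in the gas phase. The third brings a -29.5 kcal/mol reaction energy in electronic energy between the separate, relaxed molecules of the two sides at M06-2X/6-311+G(d,p)//B3LYP-D3(BJ)/def2-SVP in the gas phase. For the fourth we note a -28.4 kcal/mol reaction energy in electronic energy between the separate, relaxed molecules of the two sides at M06-2X/def2-TZVP//B3LYP-D3(BJ)/def2-SVP in the gas phase.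

That leaves the shifts in the barrier, and we take them level by level. Starting with the first single point, in electronic energy in the gas phase, the change from B3LYP-D3(BJ)/def2-SVP to B3LYP/6-31G(d)//B3LYP-D3(BJ)/def2-SVP raises the barrier, counted from the separated molecules, by 6.3 kcal/mol. For the second, in electronic energy in the gas phase, the change from B3LYP-D3(BJ)/def2-SVP to B3LYP-D3(BJ)/6-31G(d)//B3LYP-D3(BJ)/def2-SVP moves the barrier, counted from the separated molecules, by 0.8 kcal/mol, which counts as about the same. For the third, in electronic energy in the gas phase, the change from B3LYP-D3(BJ)/def2-SVP to M06-2X/6-311+G(d,p)//B3LYP-D3(BJ)/def2-SVP moves the barrier, counted from the separated molecules, by 0.9 kcal/mol, which counts as about the same.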